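`C[C:1]1=[C:7](C)[CH2:6][N:9]=[N:2][CH2:5]1`

Two bonds have to break here, C6-N9 and C5-N2, and on the board we find no new bond between atoms that start apart. The rest is a change of order among atoms that stay joined: C6-C7 and C1-C5 rise to a double bond, C7-C1 drops to a single bond, and N2-N9 goes from the double bond drawn in the ring to the triple bond of the nitrogen molecule. Let us write out one member in full, the methyl member: `C[C:1]1=[C:7](C)[CH2:6][N:9]=[N:2][CH2:5]1>>C[C:1]([C:7](C)=[CH2:6])=[CH2:5].[N:9]#[N:2]`. Out of it come the diene `C=C(C)C(=C)C` and nitrogen, `N#N`.

Each reactant is a six-membered ring. Walking round it we pass C1, C7, C6, N9, N2 and C5, and then we are back at C1. The ring holds one carbon-carbon double bond, C1 to C7, and one nitrogen-nitrogen double bond, N9 to N2, and C6 and C5 are the two methylene carbons that link them.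

In all four members C1 carries a methyl group. What varies is the group on C7, and C7 is bonded directly to C6, one of the two carbons that lose their bond to nitrogen. The reactants are `CC1=C(C)CN=NC1` with a methyl group, `CC1=C(C(F)(F)F)CN=NC1` with a trifluoromethyl group, `CC1=C(Cl)CN=NC1` with a chlorine atom and `CC1=C(F)CN=NC1` with a fluorine atom.

Two pairs stand out on the board. In the methyl and trifluoromethyl members a carbon atom of the group is bonded to C7; in the chloro and fluoro members a halogen atom is bonded to C7 directly. The methyl member alone has the same group on C1 and C7, so its ring is symmetric as drawn, and C6-N9 and C5-N2 are equivalent as drawn. In the other three members those two bonds differ as drawn.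

Three things are open. How high is the barrier for each member? Which other quantity changes from member to member along with it? And do C6-N9 and C5-N2 break evenly when the groups on C1 and C7 differ?

What follows is electronic energy at ωB97M-V/def2-TZVP on geometries from B3LYP-D3(BJ)/def2-SVP in the gas phase wherever nothing else is named, with each barrier counted from the reactant at its lowest located minimum. We take the pair with carbon on C7 to begin with: the barrier in electronic energy above the reactant at its lowest located minimum at ωB97M-V/def2-TZVP//B3LYP-D3(BJ)/def2-SVP in the gas phase for the methyl member, 15.0 kcal/mol, is higher than that for the trifluoromethyl member, 13.5 kcal/mol. For the pair with a halogen atom on C7, the barrier in electronic energy above the reactant at its lowest located minimum at ωB97M-V/def2-TZVP//B3LYP-D3(BJ)/def2-SVP in the gas phase for the chloro member, 14.1 kcal/mol, and that for the fluoro member, 13.7 kcal/mol, are about the same. Across the series the four barriers span a range of 1.5 kcal/mol between the lowest and the highest value of the barrier in electronic energy above the reactant at its lowest located minimum at ωB97M-V/def2-TZVP//B3LYP-D3(BJ)/def2-SVP in the gas phase in the series.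

What can we set beside those barriers? The drawn equations offer one candidate at once: every member gives a diene and nitrogen, and we can ask for the energy of the whole step. In rising order of the reaction energy in electronic energy between the separate, relaxed molecules of the two sides at ωB97M-V/def2-TZVP//B3LYP-D3(BJ)/def2-SVP in the gas phase: the fluoro member, -38.9 kcal/mol; the methyl member, -36.0 kcal/mol, and the chloro member, -35.7 kcal/mol, and the trifluoromethyl member, -35.5 kcal/mol, about the same.

That leaves the saddle point itself. How much of the bond change has happened there, and how is it shared between C6-N9 and C5-N2? The bond orders are of Wiberg's kind, in the IAO basis, at B3LYP-D3(BJ)/def2-SVP. With those bond orders on the board, the transition state is early in all four members.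

We start with the ring that is symmetric as drawn. For the methyl member, C6-N9 has made 39% of its change in bond order at the transition state of the methyl member, and C5-N2 has made 39% of its change in bond order. C6-N9 and C5-N2 are about equally far along at the transition state of the methyl member.

Now put a chlorine atom on C7. C6-N9 has made 39% of its change in bond order at the transition state of the chloro member, and C5-N2 has made 40% of its change in bond order. C5-N2 and C6-N9 are about equally far along at the transition state of the chloro member.

Swap the chlorine atom for a fluorine atom. C6-N9 has made 41% of its change in bond order at the transition state of the fluoro member, and C5-N2 has made 37% of its change in bond order. C6-N9 and C5-N2 are about equally far along at the transition state of the fluoro member.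

The trifluoromethyl member remains. C6-N9 has made 36% of its change in bond order at the transition state of the trifluoromethyl member, and C5-N2 has made 42% of its change in bond order. On average the two breaking bonds stand at 39% of their change in bond order.

The last quantity on the board is how evenly the bond changes run at the saddle point. The pair with carbon on C7 carries a synchronicity of 1.00 at the transition state of the methyl member and a synchronicity of 0.92 at the transition state of the trifluoromethyl member. The pair with a halogen atom on C7 carries a synchronicity of 0.99 at the transition state of the chloro member and a synchronicity of 0.94 at the transition state of the fluoro member.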